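`Clc1ccccc1/[CH:2]=[CH:8]\[CH2:7][O:9][C:3]#[N:1]>>Clc1ccccc1[C@H:2]([N:1]=[C:3]=[O:9])[CH:8]=[CH2:7]`

`C1CCC(/[CH:2]=[CH:8]\[CH2:7][O:9][C:3]#[N:1])C1>>C1CCC([C@@H:2]([N:1]=[C:3]=[O:9])[CH:8]=[CH2:7])C1`

Each of the two reactions drawn here, read from left to right, is a [3,3]-sigmatropic rearrangement of an allylic cyanate or thiocyanate to an isocyanate or isothiocyanate.

The single change between the two structures is the group on C2: the 2-chlorophenyl member carries a 2-chlorophenyl ring there, and the cyclopentyl member carries a cyclopentyl ring. In the 2-chlorophenyl member, the chlorine sits on the ring carbon next to the one bonded to C2. The rest of the two molecules is identical. Each reactant is an allylic cyanate: the cyano group, with C3 triple-bonded to N1, sits on O9; O9 is bonded to the methylene carbon C7; C7 is bonded to C8; and C8 is double-bonded to C2. In both reactions, N1-C2 forms and O9-C7 breaks. C8-C2 drops to a single bond, while C7-C8 rises to a double bond. C3-O9 also rises to a double bond, and N1-C3, triple in the reactant, is double in the product. At the transition state, the reacting atoms form a ring of six atoms. The varied group sits directly on C2, an atom that gains a bond. Each product is an isocyanate: C2 bears the isocyanate group through N1, the varied group, and a vinyl group made up of C8 and C7.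

The level and the medium stay the same throughout: B3LYP-D3(BJ)/def2-SVP, in the gas phase; at 1.0 kcal/mol or less a gap counts as too close to call; a barrier means, for both members, the height above the reactant at its lowest located minimum; both kinds of energy rest on the geometries computed at B3LYP-D3(BJ)/def2-SVP, and the harmonic frequencies are computed there too; the zero-point-corrected energy is the electronic energy plus the zero-point energy of the harmonic vibrations.

The barriers in electronic energy are 17.8 kcal/mol for the 2-chlorophenyl member and 15.0 kcal/mol for the cyclopentyl member; the gap is 2.8 kcal/mol, and the lower barrier is the cyclopentyl member's.

The 2-chlorophenyl member comes to a barrier of 16.1 kcal/mol in the zero-point-corrected energy, the cyclopentyl member to one of 13.6 kcal/mol; the cyclopentyl member's is the lower by 2.5 kcal/mol.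

Between electronic energy and the zero-point-corrected energy the two barriers move by -1.7 kcal/mol (the 2-chlorophenyl member) and -1.4 kcal/mol (the cyclopentyl member); the gap between the two, counted as the cyclopentyl member's barrier less the 2-chlorophenyl member's, changes from -2.8 kcal/mol to -2.5 kcal/mol, by 0.3 kcal/mol.

With 206 pairs of 148 reactions of this class counted, the median size of a barrier's move is 1.1 kcal/mol, that of a gap's move 0.2 kcal/mol; 0.3 kcal/mol or less is the move of eight gaps in ten; the order that is called in electronic energy, in 141 pairs, stands in the zero-point-corrected energy in 138, is turned round in none and is too close to call in 3; the count takes in this pair too.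

Should a further pair of this class come up, what the gap is in electronic energy serves as the estimate in the zero-point-corrected energy, and eight of ten stay within 0.3 kcal/mol of that; a barrier by itself moves by 1.1 kcal/mol in the median, at least twice as far as a gap (0.2 kcal/mol); these numbers leave aside how near the harmonic treatment comes to the truth.

For this pair the gap's move is 0.3 kcal/mol: within the 0.3 kcal/mol that covers eight cases of ten; and the order stands: the lower barrier is the cyclopentyl member's in electronic energy and in the zero-point-corrected energy.

How often such an estimate holds was counted on some computed cases of the class; for further cases it may hold less often.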